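`CC[C:4]#[N+:3][N-:8]C.c1csc([C:7]#[CH:5])c1`

Two bonds have to be made, C4-C5 and N8-C7, and no bond has to be broken outright, in `CC[C:4]#[N+:3][N-:8]C.c1csc([C:7]#[CH:5])c1>>CC[c:4]1[n:3][n:8](C)[c:7](-c2cccs2)[cH:5]1`. I start on the left. In `CC[C:4]#[N+:3][N-:8]C` the chain runs from an ethyl group to C4, C4 is triple-bonded to N3, and N3 is joined to N8. N3 carries a formal positive charge. N8 carries a formal negative charge and a methyl group. That gives me three atoms in a row, C4, N3 and N8, with a charge on two of them. Next I take `c1csc([C:7]#[CH:5])c1`. A triple bond joins C5 to C7. C5 is the terminal alkyne carbon and carries the hydrogen. C7 is the inner alkyne carbon and carries the sulfur ring. Now the right side, `CC[c:4]1[n:3][n:8](C)[c:7](-c2cccs2)[cH:5]1`. A new ring of five atoms stands there. I walk round it: C4, N3, N8, C7, C5, and back to C4. The ethyl group stays on C4. The methyl group stays on N8. The sulfur ring stays on C7, next to N8. C5 keeps its hydrogen. So C4 has to meet C5, and N8 has to meet C7. The three-atom row and the two alkyne carbons supply every ring atom. I hold on to that reading of the drawing.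

As drawn, from left to right, this step is a 1,3-dipolar cycloaddition of a nitrile imine to an alkyne.

That settles the atoms. Now I need numbers, and I fix their terms. What follows is electronic energy at B3LYP-D3(BJ)/def2-SVP in the gas phase, with each barrier counted from the complex of the two partners, wherever nothing else is named. The charges are IAO charges and the bond orders are of Wiberg's kind, in the IAO basis.

I go to the top of the climb. Where does the transition state lie? The transition state is reached at 19% of the stretch of the path in which the bonds change. I look at C4-C5 and N8-C7: at 19% of the stretch of the path in which the bonds change, the electronic energy at B3LYP-D3(BJ)/def2-SVP in the gas phase is 8.0 kcal/mol above the complex of the two partners, with C4-C5 at 2.33 Å (bond order 0.22), N8-C7 at 2.55 Å (0.15). How high is that top? The calculation puts it at a barrier of 8.0 kcal/mol in electronic energy above the complex of the two partners at B3LYP-D3(BJ)/def2-SVP in the gas phase. Beside it stands a barrier of 10.1 kcal/mol in electronic energy above the complex of the two partners at ωB97M-V/def2-TZVP//B3LYP-D3(BJ)/def2-SVP in the gas phase. Is this transition state early or late? Early or late is judged here by the bond orders: on average the two forming bonds have come 14% of their way at the transition state (early under 40%, late over 60%), which makes it early; the place on the way, in per cent of the stretch, is a second measure. The path runs in one stage.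

Now I look at C4-C5 and N8-C7 once again, at a second point of the path: at 74% of the stretch of the path in which the bonds change, the electronic energy at B3LYP-D3(BJ)/def2-SVP in the gas phase is 52.5 kcal/mol below the complex of the two partners, with C4-C5 at 1.55 Å (bond order 1.10), N8-C7 at 1.79 Å (0.87). From the point at 74% of that stretch the energy has 52.2 kcal/mol yet to fall to the minimum at the product end of the path. The calculation gives a reaction energy that comes to -104.7 kcal/mol in electronic energy between the minima at the two ends of the path at B3LYP-D3(BJ)/def2-SVP in the gas phase.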